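`Fc1c(F)c(F)c([C:4]#[N+:5][CH2-:2])c(F)c1F.Fc1cc(F)cc([C:7]#[N:3])c1`

Two bonds have to be made, C4-C7 and C2-N3, and none is drawn as breaking: `Fc1c(F)c(F)c([C:4]#[N+:5][CH2-:2])c(F)c1F.Fc1cc(F)cc([C:7]#[N:3])c1>>Fc1cc(F)cc([C:7]2=[N:3][CH2:2][N:5]=[C:4]2c2c(F)c(F)c(F)c(F)c2F)c1`.

Take the left-hand molecule. What do you see? A methylene end, C2, with a formal minus charge, sits on N5, which carries a formal plus charge. N5 is triple-bonded to C4, and C4 bears a benzene ring with five fluorines. Now the partner: C7 and N3 make up its cyano group, joined by a triple bond, and C7 stands on a benzene ring with two fluorines. Where does each end of the left-hand molecule go? C4 bonds to C7 and C2 bonds to N3, so a five-membered ring closes, made of C7, N3, C2, N5 and C4. You can read the rest off the product: the formal charges are gone, and C7-N3 and C4-N5 stand as double bonds in the new ring. The step drawn here, read from left to right, is a 1,3-dipolar cycloaddition of a nitrile ylide to a cyano group.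

The saddle point and the minima on both sides were optimised at one level, B3LYP-D3(BJ)/def2-SVP. Every other level you meet today is a single point on those geometries. So what is open? How high is the barrier to this ring closure? What is the reaction energy? And how far do those two numbers differ from level to level? The setting, unless another is named: electronic energy, B3LYP-D3(BJ)/def2-SVP, the gas phase, with a barrier measured from the separated molecules.

Begin with the level of the geometry itself, where the step has a 3.1 kcal/mol barrier at B3LYP-D3(BJ)/def2-SVP in the gas phase, in electronic energy, above the separated molecules. Now keep the structures and change the level. The next single point gives the step a 15.3 kcal/mol barrier at B3LYP/6-31G(d)//B3LYP-D3(BJ)/def2-SVP in the gas phase, in electronic energy, above the separated molecules. What about the following pair of levels? One of them gives a 7.2 kcal/mol barrier at M06-2X/6-31G(d)//B3LYP-D3(BJ)/def2-SVP in the gas phase, in electronic energy, above the separated molecules. Its partner gives a 6.7 kcal/mol barrier at M06-2X/6-311+G(d,p)//B3LYP-D3(BJ)/def2-SVP in the gas phase, in electronic energy, above the separated molecules. There is one more pair to read. Here the step has a 2.2 kcal/mol barrier at PBE0-D3(BJ)/def2-SVP//B3LYP-D3(BJ)/def2-SVP in the gas phase, in electronic energy, above the separated molecules, and its partner gives a 4.8 kcal/mol barrier at PBE0-D3(BJ)/def2-TZVP//B3LYP-D3(BJ)/def2-SVP in the gas phase, in electronic energy, above the separated molecules.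

Now the other end of the path: what is the energy of the ring relative to the two starting molecules? Take the levels in the same order. The geometry's own level gives a -62.0 kcal/mol reaction energy at B3LYP-D3(BJ)/def2-SVP in the gas phase, in electronic energy, between the separate, relaxed molecules of the two sides. The next single point brings a -54.9 kcal/mol reaction energy at B3LYP/6-31G(d)//B3LYP-D3(BJ)/def2-SVP in the gas phase, in electronic energy, between the separate, relaxed molecules of the two sides. The second pair gives a -66.7 kcal/mol reaction energy at M06-2X/6-31G(d)//B3LYP-D3(BJ)/def2-SVP in the gas phase, in electronic energy, between the separate, relaxed molecules of the two sides and a -63.1 kcal/mol reaction energy at M06-2X/6-311+G(d,p)//B3LYP-D3(BJ)/def2-SVP in the gas phase, in electronic energy, between the separate, relaxed molecules of the two sides. The third pair gives a -72.2 kcal/mol reaction energy at PBE0-D3(BJ)/def2-SVP//B3LYP-D3(BJ)/def2-SVP in the gas phase, in electronic energy, between the separate, relaxed molecules of the two sides and a -67.8 kcal/mol reaction energy at PBE0-D3(BJ)/def2-TZVP//B3LYP-D3(BJ)/def2-SVP in the gas phase, in electronic energy, between the separate, relaxed molecules of the two sides.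

Back to the barrier, then. How far does each single point stand from the geometry's own level? Go through them once more, one at a time. Set against B3LYP-D3(BJ)/def2-SVP, B3LYP/6-31G(d)//B3LYP-D3(BJ)/def2-SVP raises the barrier, counted from the separated molecules, by 12.2 kcal/mol; both barriers are in electronic energy in the gas phase. On to the second pair. Set against B3LYP-D3(BJ)/def2-SVP, M06-2X/6-31G(d)//B3LYP-D3(BJ)/def2-SVP raises the barrier, counted from the separated molecules, by 4.1 kcal/mol; both barriers are in electronic energy in the gas phase. Set against B3LYP-D3(BJ)/def2-SVP, M06-2X/6-311+G(d,p)//B3LYP-D3(BJ)/def2-SVP raises the barrier, counted from the separated molecules, by 3.6 kcal/mol; both barriers are in electronic energy in the gas phase. And the third pair? Set against B3LYP-D3(BJ)/def2-SVP, PBE0-D3(BJ)/def2-SVP//B3LYP-D3(BJ)/def2-SVP moves the barrier, counted from the separated molecules, by 0.9 kcal/mol: the two values count as about the same; both barriers are in electronic energy in the gas phase. Set against B3LYP-D3(BJ)/def2-SVP, PBE0-D3(BJ)/def2-TZVP//B3LYP-D3(BJ)/def2-SVP raises the barrier, counted from the separated molecules, by 1.7 kcal/mol; both barriers are in electronic energy in the gas phase.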